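The forecaster could see the drawn structures, the bonds that change, and the level and medium at which the answer would be given; it could see no energy, no length and no bond order. What the drawing offers is this. The reactant `[H]/N=C\[C:1](=[CH2:9])[CH2:5][CH:8](C)[NH2:2]` carries an amino group on C8, a methylene carbon C5 next to it, and then C1, which bears both the terminal methylene C9 and an imine group. The two products are `[H]/[N:2]=[CH:8]\C` and `[H]/N=C\[C:1]([CH3:9])=[CH2:5]`. Setting the two sides next to each other, C9-H2 forms, N2-H2 breaks and C8-C5 breaks. In the same comparison C8-N2 rises to a double bond, C5-C1 rises to a double bond, and C1-C9 drops to a single bond. The reacting atoms H2, N2, C8, C5, C1 and C9 close a ring of six atoms at the transition state.

From this the forecaster reasoned toward a barrier. It reasoned that one molecule becomes two at the price of a carbon-carbon bond, and that the new double bonds should repay only part of that price. The forecaster judged the amino hydrogen to be a reluctant one to give away. It expected only slight help from the methyl group on C8. The forecaster argued that the imine group on C1 would add little, since it thought that group conjugated on both sides of the reaction. For the geometry, the forecaster pictured a ring in which the changing bonds would be about evenly advanced, with C8-C5 stretched and N2-H2 lengthened. It thought that the energy cost should shift the saddle point somewhat toward the products, but it concluded that the transition state would be central, since it expected both breaking bonds to be only partly broken.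

Bond orders (Wiberg, IAO basis) and IAO charges are ours, at B3LYP-D3(BJ)/def2-SVP on the geometries of the RGD1 data set. The saddle point and the energies are that set's own: electronic energies at B3LYP-D3/TZVP in the gas phase, each side as the set optimised it, each molecule on its own. The set assigned the saddle point to this reaction with a trained classifier, and it reports no path followed from it at a DFT level.

The geometry of the six-atom ring comes before the energies. For the hydrogen that changes partners, the optimised saddle point has an N2-H2 distance of 1.25 Å at the transition state, and a C9-H2 distance of 1.45 Å. On the bond from nitrogen to that hydrogen: the forecast of 1.35 Å for N2-H2 was 0.10 Å too long, which counts as a hit. At the opposite side of the ring the calculation finds a C8-C5 distance of 2.37 Å. The forecast of 2.15 Å for C8-C5 was 0.22 Å too short.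

Bond orders describe the same picture in another currency. Among the two breaking bonds, the bond order of C8-C5 at the transition state, 0.31, is smaller than that of N2-H2, 0.52. The forming bond appears as C9-H2 with a bond order of 0.38 at the transition state. The remaining three bonds of the ring appear as C8-N2 with a bond order of 1.51 and C5-C1 with a bond order of 1.51, next to C1-C9 with a bond order of 1.30. Expressed as shares of each bond's own change, C9-H2 stands at 40% of its change in bond order, and N2-H2 stands at 44% of its change in bond order. For the carbon-carbon bond, C8-C5 stands at 68% of its change in bond order. The comparison between the hydrogen pair and that bond is explicit: N2-H2 and C9-H2 are about equally far along at the transition state, and at the transition state, N2-H2 is less advanced than C8-C5. The bonds are thus less evenly advanced than the forecaster pictured. The spread among these shares is condensed into a synchronicity of 0.83 at the transition state. For the three bonds as a group, on average the three forming and breaking bonds stand at 51% of their change in bond order at the transition state. As to where the saddle point lies between the two sides, the blind forecast that the transition state would be central holds: this is a central transition state.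

The energies remain. The fragmentation has a reaction energy of 17.0 kcal/mol. For the back reaction of the two imines there is a 31.6 kcal/mol reverse barrier above the separate products. In the forward direction the data set has a barrier above the reactant that comes to 48.7 kcal/mol. For this quantity, the blind forecast of 43.0 kcal/mol for the barrier was 5.7 kcal/mol too low.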